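On the left of `COc1cccc([S@@:6](=O)[O:7][CH2:2][C:1](C)=[CH2:8])c1>>COc1cccc([S:6](=O)([CH2:8][C:1](C)=[CH2:2])=[O:7])c1`, S6 bears an oxo oxygen, the single-bonded oxygen O7 and a phenyl ring with a methoxy group meta to sulfur. O7 is bonded in turn to C2, a methylene carbon next to C1. C1 carries a methyl group and is joined by a double bond to C8, a terminal methylene carbon with two hydrogens and no link to sulfur in the reactant. S6 is drawn with a defined configuration in that structure.

The step drawn here, read from left to right, is a [2,3] rearrangement of an allyl sulfinate to an allyl sulfone.

Sulfur and the other end of the allyl unit are the atoms that meet: C8-S6 forms, a new bond from sulfur to the terminal alkene carbon. C2-O7 breaks, which parts the oxygen from the methylene carbon that held it in the reactant. C8-C1 drops to a single bond, and C1-C2 rises to a double bond. O7-S6 rises to a double bond as well. At the saddle point, S6, O7, C2, C1 and C8 are the five atoms of the ring formed by the reacting atoms. The sulfur of the product bears two doubly bonded oxygens, the aryl ring and C8, now a methylene carbon; C2 is now the terminal alkene carbon, and S6 carries no defined configuration as drawn.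

Geometries from B3LYP-D3(BJ)/def2-SVP; on them electronic energies in the gas phase, barriers from the reactant at its lowest located minimum. At M06-2X/def2-TZVP this step's barrier is 40.5 kcal/mol, at ωB97M-V/def2-TZVP 39.1 kcal/mol: a move by -1.4 kcal/mol. The median move among 98 steps of its class computed alike is -1.5 kcal/mol; the middle eight tenths reach from -1.9 kcal/mol to -1.1 kcal/mol: this step lies inside that span. The barrier at ωB97M-V/def2-TZVP of a next step computed alike is estimated by its barrier at M06-2X/def2-TZVP with the class's median added, give or take 0.4 kcal/mol: in the class itself that held for eight of ten or more of the steps. If nothing is added, this step's barrier at M06-2X/def2-TZVP is 1.4 kcal/mol off the one at ωB97M-V/def2-TZVP; once the median is added the distance is 0.1 kcal/mol (the sum: 39.0 kcal/mol): within the allowance. The 98 steps counted do not include this step.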